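Let us start with what sits on the reacting atoms in `FC(F)(F)[C:4]#[N+:7][O-:9].C[C:6](C)=[CH:3]C(=O)C(F)(F)F>>C[C:6]1(C)[C:4](C(F)(F)F)=[N:7][O:9][C@H:3]1C(=O)C(F)(F)F`. C4 carries a trifluoromethyl group and is joined to N7, which carries O9. C6 carries two methyl groups. C3 carries one hydrogen and a carbonyl group, and that carbonyl bears a second trifluoromethyl group. Two bonds form, C4-C6 and O9-C3, while C6-C3 drops to a single bond and C4-N7 drops to a double bond. The product holds a ring of five atoms.

As drawn, from left to right, this step is a 1,3-dipolar cycloaddition of a nitrile oxide to an alkene.

What should the climb look like from the structures alone? The forecaster reasoned that the trifluoromethyl group on C4 should make the nitrile oxide a reactive, electrophilic partner. It reasoned that the withdrawing carbonyl on C3 would help the alkene react readily. The forecaster thought that the two methyl groups on C6 would make the new bond there costly. It concluded that these effects would partly offset each other. For the far end, the forecaster reasoned that two new sigma bonds in place of two pi bonds would release a great deal of energy, and it thought that the new quaternary carbon and the lost conjugation would take some back.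

We take the transition state in which the carbonyl group is s-cis to the C6-C3 double bond and the reacting atoms form a ring of five atoms. Let us fix our convention: unless something else is named, barriers are counted from the separated molecules and given in electronic energy, in the gas phase, at ωB97M-V/def2-TZVP//B3LYP-D3(BJ)/def2-SVP. For this saddle point the calculation gives a barrier of 14.8 kcal/mol at ωB97M-V/def2-TZVP//B3LYP-D3(BJ)/def2-SVP in the gas phase, in electronic energy, above the separated molecules. As to the height of the climb, the blind forecast of 14.0 kcal/mol for the barrier in electronic energy above the separated molecules at ωB97M-V/def2-TZVP//B3LYP-D3(BJ)/def2-SVP in the gas phase proved 0.8 kcal/mol too low, which counts as a hit.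

Now we walk through the kinds of energy. Zero-point energy enters first, and we have a barrier of 15.8 kcal/mol at ωB97M-V/def2-TZVP//B3LYP-D3(BJ)/def2-SVP in the gas phase, in electronic energy with zero-point energy, above the separated molecules. The barrier, counted from the separated molecules, moves by 1.0 kcal/mol when electronic energy with zero-point energy takes the place of electronic energy at B3LYP-D3(BJ)/def2-SVP in the gas phase: the two values count as about the same.

The enthalpy of activation is the heat content of the saddle point minus that of the separated molecules, with zero-point and thermal energy counted in. On that scale we have a barrier of 15.2 kcal/mol at ωB97M-V/def2-TZVP//B3LYP-D3(BJ)/def2-SVP in the gas phase, in enthalpy, above the separated molecules.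

Free energy is next, and we find a barrier of 30.7 kcal/mol at ωB97M-V/def2-TZVP//B3LYP-D3(BJ)/def2-SVP in the gas phase, in free energy (harmonic, 1 atm), above the separated molecules. Treating the low modes after Grimme, we get a barrier of 30.7 kcal/mol at ωB97M-V/def2-TZVP//B3LYP-D3(BJ)/def2-SVP in the gas phase, in free energy (low modes after Grimme, 1 atm), above the separated molecules. A change of standard state gives a barrier of 28.8 kcal/mol at ωB97M-V/def2-TZVP//B3LYP-D3(BJ)/def2-SVP in the gas phase, in free energy (low modes after Grimme, 1 M), above the separated molecules. On the shift itself, the barrier, counted from the separated molecules, rises by 14.0 kcal/mol when free energy (low modes after Grimme, 1 M) takes the place of electronic energy at B3LYP-D3(BJ)/def2-SVP in the gas phase.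

Now we keep the geometries and swap the method. Level after level on the same structures (the saddle point and the minima on both sides, from B3LYP-D3(BJ)/def2-SVP), the barrier in electronic energy above the separated molecules in the gas phase reads 8.5 kcal/mol at B3LYP-D3(BJ)/def2-SVP, 11.9 kcal/mol at M06-2X/6-31G(d), 17.5 kcal/mol at ωB97X-D/def2-TZVP and 14.8 kcal/mol at ωB97M-V/def2-TZVP. Taking the methods in turn, going from B3LYP-D3(BJ)/def2-SVP to M06-2X/6-31G(d)//B3LYP-D3(BJ)/def2-SVP, in electronic energy in the gas phase, raises the barrier, counted from the separated molecules, by 3.4 kcal/mol. Likewise, going from B3LYP-D3(BJ)/def2-SVP to ωB97X-D/def2-TZVP//B3LYP-D3(BJ)/def2-SVP, in electronic energy in the gas phase, raises the barrier, counted from the separated molecules, by 9.0 kcal/mol.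

Last, we swap the medium: at B3LYP-D3(BJ)/def2-SVP, in electronic energy, a conductor-like polarizable continuum model of acetonitrile in place of the gas phase raises the barrier, counted from the separated molecules, by 1.3 kcal/mol. With the second model of that solvent, at B3LYP-D3(BJ)/def2-SVP, in electronic energy, the SMD (solvation model based on density) continuum model of acetonitrile in place of the gas phase raises the barrier, counted from the separated molecules, by 1.4 kcal/mol. For the other solvent, at B3LYP-D3(BJ)/def2-SVP, in electronic energy, a conductor-like polarizable continuum model of toluene in place of the gas phase moves the barrier, counted from the separated molecules, by 0.7 kcal/mol: the two values count as about the same. Its second model adds this: at B3LYP-D3(BJ)/def2-SVP, in electronic energy, the SMD (solvation model based on density) continuum model of toluene in place of the gas phase raises the barrier, counted from the separated molecules, by 1.7 kcal/mol.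

Where does the step lead? The path ends with a -41.9 kcal/mol reaction energy at ωB97M-V/def2-TZVP//B3LYP-D3(BJ)/def2-SVP in the gas phase, in electronic energy, between the minima at the two ends of the path. The geometry's own level gives a -31.1 kcal/mol reaction energy at B3LYP-D3(BJ)/def2-SVP in the gas phase, in electronic energy, between the minima at the two ends of the path. The separated molecules show a -47.0 kcal/mol reaction energy at ωB97M-V/def2-TZVP//B3LYP-D3(BJ)/def2-SVP in the gas phase, in electronic energy, between the separate, relaxed molecules of the two sides. The blind forecast of -41.0 kcal/mol for the reaction energy in electronic energy between the separate, relaxed molecules of the two sides at ωB97M-V/def2-TZVP//B3LYP-D3(BJ)/def2-SVP in the gas phase proved 6.0 kcal/mol too high.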